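`C[C:9][Cl:6].C[SiH:3](C)c1cccc(C(F)(F)F)c1`

Which bonds change when this chlorine-bearing carbene meets this aryl silane, and what does the calculation say of the step?

C9 carries a methyl group and Cl6, and Si3 carries two methyl groups, a benzene ring and H3: `C[C:9][Cl:6].C[SiH:3](C)c1cccc(C(F)(F)F)c1>>C[C@@H:9]([Cl:6])[Si:3](C)(C)c1cccc(C(F)(F)F)c1`.

As drawn, from left to right, this step is an insertion of a singlet carbene into the Si-H bond of a hydrosilane.

On the reactant side stand two separate molecules, each without a formal charge. In the carbene, the methyl carbon and Cl6 are the only two neighbours of C9. In the silane, H3 is the one hydrogen on Si3, and the benzene ring bears a trifluoromethyl group meta to the silicon. On the product side stands a single molecule, a silane with a chloroethyl group on Si3, whose attachment point is C9. The C9-Si3 bond is new and the C9-H3 bond is new, while the Si3-H3 bond is gone. H3 passes from Si3 to C9. Si3 carries no hydrogen on the product side, and C9 is its fourth neighbour beside the two methyl groups and the ring. C9 now has four neighbours: the methyl carbon, Cl6, the former H3 and Si3. These are four different groups, and the product is drawn with one configuration at this new stereocentre.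

Reaction energies are differences between the separate, relaxed molecules of the two sides; the energies are electronic, in the gas phase; the geometries come from B3LYP-D3(BJ)/def2-SVP and stay the same at both levels.

At B3LYP-D3(BJ)/def2-SVP this step's reaction energy is -95.6 kcal/mol; at ωB97M-V/def2-TZVP it is -92.0 kcal/mol; that is a shift of +3.6 kcal/mol.

Over 39 counted steps of this class, the same change of level shifts the reaction energy by +2.9 kcal/mol in the median, by +1.6 kcal/mol to +3.8 kcal/mol in eight of ten; among those counted, this step lies inside that span.

For a further step of this class, add 2.9 kcal/mol to the value at B3LYP-D3(BJ)/def2-SVP, and the result estimates its reaction energy at ωB97M-V/def2-TZVP, give or take 1.3 kcal/mol (how far the span above reaches from its median); such a margin covers the move from one level to the other and says nothing of the error left at the second.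

For this step the rule yields -95.6 kcal/mol plus 2.9 kcal/mol, that is -92.7 kcal/mol, where ωB97M-V/def2-TZVP gives -92.0 kcal/mol, 0.7 kcal/mol away, inside the margin.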